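The bonds to make and to break can be read from this drawing of the 3-nitrophenyl member: `C[C:8](C)=[CH2:2].O=[N+]([O-])c1cccc([C:3](=[O:5])[O:7][OH:1])c1>>C[C:8]1(C)[CH2:2][O:1]1.O=[N+]([O-])c1cccc([C:3]([OH:5])=[O:7])c1`. C2-O1 and C8-O1 form, and O1 ends up on both carbons of the alkene `[CH2:2]=[C:8](C)C`. O1-O7 breaks, and O1 leaves the peroxy acid `[O:5]=[C:3]([O:7][OH:1])c1cccc([N+](=O)[O-])c1`. O1-H1 breaks and H1-O5 forms, and H1 moves from O1 to O5 on the same molecule. C3-O5 drops to a single bond and O7-C3 rises to a double bond, and what remains of the peroxy acid is the carboxylic acid `O=C(O)c1cccc([N+](=O)[O-])c1`. C2-C8 drops to a single bond. The other product, `C[C:8]1(C)[CH2:2][O:1]1`, is a three-membered ring of two carbons and one oxygen. C8 carries two methyl groups and C2 is a methylene end, so the two new bonds to O1 are unlike as drawn.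

The alkene stays the same in all four members, and the reacting atoms carry the same labels throughout. What differs is the group on C3. In the 3-nitrophenyl member the nitro group stands meta to the ring carbon that bears C3. The 3-cyanophenyl member, `N#Cc1cccc([C:3](=[O:5])[O:7][OH:1])c1`, has its cyano group in that same meta place. The 4-chlorophenyl member, `[O:5]=[C:3]([O:7][OH:1])c1ccc(Cl)cc1`, has one chlorine para to that ring carbon. The pentafluorophenyl member, `[O:5]=[C:3]([O:7][OH:1])c1c(F)c(F)c(F)c(F)c1F`, has a fluorine on each of the five other ring carbons, two of them ortho. As drawn, that gives three sets: one group meta, one atom para, and a ring with fluorine all the way round. In every member the ring is joined to C3, C3 is bonded to O5 and O7, and O1 sits on O7. The ring itself takes part in none of the bonds that form or break.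

A synthetic chemist picks a peroxy acid off the shelf by asking how hard it is to get the oxygen across. How high is the barrier in each member, and what else shifts from member to member along with it?

The level is ωB97M-V/def2-TZVP//B3LYP-D3(BJ)/def2-SVP in the gas phase, the energies are given in electronic energy and a barrier is counted from the separated molecules, unless something else is named. For two of the members, the barrier in electronic energy above the separated molecules at ωB97M-V/def2-TZVP//B3LYP-D3(BJ)/def2-SVP in the gas phase for the 4-chlorophenyl member, 19.8 kcal/mol, is higher than that for the 3-nitrophenyl member, 18.3 kcal/mol. Setting the other two side by side, the barrier in electronic energy above the separated molecules at ωB97M-V/def2-TZVP//B3LYP-D3(BJ)/def2-SVP in the gas phase for the 3-cyanophenyl member, 18.4 kcal/mol, is higher than that for the pentafluorophenyl member, 17.3 kcal/mol. The four members span a range of 2.5 kcal/mol between the lowest and the highest value of the barrier in electronic energy above the separated molecules at ωB97M-V/def2-TZVP//B3LYP-D3(BJ)/def2-SVP in the gas phase in the series.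

Now the reaction energy: does it shift from member to member along with the barrier? In rising order of the reaction energy in electronic energy between the separate, relaxed molecules of the two sides at ωB97M-V/def2-TZVP//B3LYP-D3(BJ)/def2-SVP in the gas phase: the 3-nitrophenyl member, -52.7 kcal/mol, and the 3-cyanophenyl member, -52.6 kcal/mol, and the pentafluorophenyl member, -52.5 kcal/mol, and the 4-chlorophenyl member, -52.0 kcal/mol, about the same.

Next comes the geometry at the top of the climb. O1 has to reach both alkene carbons, and the two carbons are unlike as drawn. How close has it come to each? C2-O1 at the transition state of the 3-nitrophenyl member, 2.09 Å, is shorter than C8-O1, 2.18 Å, and C2-O1 at the transition state of the 4-chlorophenyl member, 2.07 Å, is shorter than C8-O1, 2.16 Å. For the other two members, C8-O1 at the transition state of the pentafluorophenyl member, 2.18 Å, is longer than C2-O1, 2.10 Å, and C8-O1 at the transition state of the 3-cyanophenyl member, 2.17 Å, is longer than C2-O1, 2.08 Å.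

How far apart are H1 and O5 at that same point? The optimised structures have H1-O5 measuring 1.67 Å at the transition state of the 3-nitrophenyl member and H1-O5 measuring 1.64 Å at the transition state of the 4-chlorophenyl member. The two remaining members come with H1-O5 measuring 1.70 Å at the transition state of the pentafluorophenyl member and H1-O5 measuring 1.67 Å at the transition state of the 3-cyanophenyl member.

Distances are one measure of progress, and bond orders are another. By bond order is meant the Wiberg bond order in the IAO basis, by charge the IAO charge, at B3LYP-D3(BJ)/def2-SVP. How far has the whole set of bonds moved in each member? The several forming and breaking bonds have made 24% of their change in bond order on average at the transition state of the 3-nitrophenyl member, and the several forming and breaking bonds have made 26% of their change in bond order on average at the transition state of the 4-chlorophenyl member. In the same way, the several forming and breaking bonds have made 25% of their change in bond order on average at the transition state of the pentafluorophenyl member, and the several forming and breaking bonds have made 24% of their change in bond order on average at the transition state of the 3-cyanophenyl member. The transition state is early in all four members.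

How evenly do the bonds change? The calculation assigns a synchronicity of 0.70 at the transition state of the 3-nitrophenyl member and a synchronicity of 0.72 at the transition state of the 4-chlorophenyl member. It then assigns a synchronicity of 0.73 at the transition state of the pentafluorophenyl member and a synchronicity of 0.70 at the transition state of the 3-cyanophenyl member.

Now take the bonds in pairs, starting on the peroxide side. Which has moved further, the break of O1-O7 or the new bond H1-O5? At the transition state of the 3-nitrophenyl member, O1-O7 is further along than H1-O5, and O1-O7 is further along than H1-O5 at the transition state of the 4-chlorophenyl member. Likewise, at the transition state of the pentafluorophenyl member, H1-O5 is less advanced than O1-O7, and at the transition state of the 3-cyanophenyl member, H1-O5 is less advanced than O1-O7.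

O1 loses two partners in this reaction, O7 and H1. Which of those two bonds has moved further? O1-O7 is further along than O1-H1 at the transition state of the 3-nitrophenyl member, and at the transition state of the pentafluorophenyl member, O1-H1 is less advanced than O1-O7.

And how does the new bond C2-O1 stand against the old bond O1-H1? At the transition state of the 4-chlorophenyl member, C2-O1 is further along than O1-H1, and C2-O1 is further along than O1-H1 at the transition state of the 3-cyanophenyl member.

Two oxygens of the acid stay with the ring, and their charges can be read member by member. O7 is the oxygen that O1 leaves behind. What does it carry in each member? The structures have O7 with a charge of -0.34 e at the transition state of the 3-nitrophenyl member and O7 with a charge of -0.34 e at the transition state of the 4-chlorophenyl member. The other two members have O7 with a charge of -0.32 e at the transition state of the pentafluorophenyl member and O7 with a charge of -0.34 e at the transition state of the 3-cyanophenyl member.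

O5 is the oxygen that takes up H1, and it gets the same question. Here the calculation finds O5 with a charge of -0.51 e at the transition state of the 3-nitrophenyl member and O5 with a charge of -0.52 e at the transition state of the 4-chlorophenyl member. The last two members come with O5 with a charge of -0.49 e at the transition state of the pentafluorophenyl member and O5 with a charge of -0.51 e at the transition state of the 3-cyanophenyl member.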